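In the cycloaddition `C1CC1[C:4]#[N+:2][O-:1].C[C:3]#[C:9]Br>>C[c:3]1[c:4](C2CC2)[n:2][o:1][c:9]1Br`, the nitrile oxide `[O-:1][N+:2]#[C:4]C1CC1` carries a cyclopropyl group on C4, and the alkyne `C[C:3]#[C:9]Br` carries a methyl group on C3 and bromine on C9. The ethyl member starts from `CC[C:4]#[N+:2][O-:1]`, with an ethyl group on C4 and the same alkyne. The varied group stands on an atom that gains a bond. C4-C3 forms and O1-C9 forms, closing the five-membered ring of `Cc1c(C2CC2)noc1Br`.

From the structures, the two groups would ask for comparable room at C4, and the electronic difference should matter. The forecaster reasoned that the bent ring bonds of the cyclopropyl group would conjugate with the nitrile oxide and stabilise the reactant. It reasoned that this conjugation should be partly lost as C4 bends in the transition state, and that the ethyl group should change less. The forecaster expected the cyclopropyl member to have the slightly higher barrier, with the two about the same.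

The setting, unless another is named: electronic energy, ωB97M-V/def2-TZVP//B3LYP-D3(BJ)/def2-SVP, the gas phase, with a barrier measured from the separated molecules. The blind forecast that the two barriers would come out about the same does not hold: the barrier in electronic energy above the separated molecules at ωB97M-V/def2-TZVP//B3LYP-D3(BJ)/def2-SVP in the gas phase for the cyclopropyl member, 17.2 kcal/mol, is lower than that for the ethyl member, 18.3 kcal/mol. Between the two members, the barrier in electronic energy above the separated molecules at ωB97M-V/def2-TZVP//B3LYP-D3(BJ)/def2-SVP in the gas phase of the cyclopropyl member lies 1.1 kcal/mol below that of the ethyl member. On the size of that difference, the blind forecast of 0.5 kcal/mol for the gap between the two barriers in electronic energy above the separated molecules at ωB97M-V/def2-TZVP//B3LYP-D3(BJ)/def2-SVP in the gas phase came out 0.6 kcal/mol too small.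

The transition states come next. The charges are IAO charges and the bond orders are of Wiberg's kind, in the IAO basis, at B3LYP-D3(BJ)/def2-SVP. With the group on C4, the bond to ask about is C4-C3, and O1-C9 is the other bond that forms. At the transition state of the cyclopropyl member, C4-C3 and O1-C9 are about equally far along. Likewise, at the transition state of the ethyl member, C4-C3 and O1-C9 are about equally far along. Set side by side, the two members are about the same in the share of its change in bond order that C4-C3 has made, the share of its change in bond order that O1-C9 has made, the charge on C4, the charge on O1, the charge on C3 and the charge on C9, all at the transition state. Along the path, the transition state is early in both members. At the end of the step, the reaction energy in electronic energy between the separate, relaxed molecules of the two sides at ωB97M-V/def2-TZVP//B3LYP-D3(BJ)/def2-SVP in the gas phase for the ethyl member, -85.2 kcal/mol, and that for the cyclopropyl member, -85.8 kcal/mol, are about the same. For the barriers themselves, the barrier in electronic energy above the separated molecules at B3LYP-D3(BJ)/def2-SVP in the gas phase for the ethyl member, 14.3 kcal/mol, and that for the cyclopropyl member, 13.5 kcal/mol, are about the same.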